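`CC[C:9]1=[CH:4][CH2:8][CH:7]=[C:1](C)[CH2:10]1`

The reactant is a six-membered ring that carries an ethyl group and a methyl group. The ethyl group stands on C9, which is drawn doubly bonded to C4. The methyl group stands on C1, which is drawn doubly bonded to C7. Between these two double bonds lie two saturated ring carbons: C8, which bears H8 and is joined to C4 and C7, and C10, which bears H10 and is joined to C9 and C1. Both substituted carbons are therefore direct ring neighbours of C10, and neither is a neighbour of C8.

The step as drawn is `CC[C:9]1=[CH:4][CH2:8][CH:7]=[C:1](C)[CH2:10]1>>CC[c:9]1[cH:4][cH:8][cH:7][c:1](C)[cH:10]1.[H][H]`. The step drawn here, read from left to right, is a loss of dihydrogen from a cyclohexa-1,4-diene to an arene. Three bonds are drawn to change: H8-H10 forms, H8-C8 breaks and C10-H10 breaks.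

The forecaster reasoned that the ethyl and methyl groups stand on the double-bond carbons, away from the breaking bonds. It judged that the two groups would do little to set H8 apart from H10. From the structures one would expect H8-C8 and C10-H10 to break in step. The forecaster expected H8-H10 to form in the same motion. The path should run in a single stage through one transition state. That transition state should lie roughly midway. The forecaster reasoned that the barrier would come from breaking two carbon-hydrogen bonds while only one hydrogen-hydrogen bond forms.

The path itself is the next matter. What follows is electronic energy at B3LYP-D3(BJ)/def2-SVP in the gas phase wherever nothing else is named, with each barrier counted from the minimum at the reactant end of the path. Bond orders are Wiberg bond orders in the IAO basis. The atoms to watch on the climb are H8 and H10, along with the carbons C8 and C10 that hold them. For the three bonds among these atoms, 26% into the stretch of the path in which the bonds change, the electronic energy at B3LYP-D3(BJ)/def2-SVP in the gas phase stands at 43.7 kcal/mol above the minimum at the reactant end of the path; H8-H10 is 1.18 Å long (bond order 0.26), H8-C8 is 1.40 Å long (0.62), C10-H10 is 1.39 Å long (0.63).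

Where does the transition state lie? The transition state comes at 35% of the stretch of the path in which the bonds change. The blind forecast that the transition state would be central holds: the three forming and breaking bonds have made 48% of their change in bond order at the transition state, on average: by that measure (under 40% early, over 60% late) it is central; where it lies on the way, in per cent of the stretch, is another measure.

At that saddle point, how do H8-C8 and C10-H10 compare? H8-C8 and C10-H10 are about equally far along at the transition state.

And over the whole path, do these two bonds change together or one after the other? Along the path H8-C8 and C10-H10 change together. On the sequence of events, the blind forecast that the two bonds would change together along the path is left without a verdict here. For the shape of the profile, the forecast that the path would run in one stage holds: the path has a single stage.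

The height of the saddle point comes next. The refined energies give a barrier of 50.3 kcal/mol in electronic energy above the minimum at the reactant end of the path at ωB97M-V/def2-TZVP//B3LYP-D3(BJ)/def2-SVP in the gas phase. Beside it stands a barrier of 46.6 kcal/mol in electronic energy above the minimum at the reactant end of the path at B3LYP-D3(BJ)/def2-SVP in the gas phase. The blind forecast of 44.0 kcal/mol for the barrier in electronic energy above the minimum at the reactant end of the path at B3LYP-D3(BJ)/def2-SVP in the gas phase lies 2.6 kcal/mol under the calculated value.

Past the saddle point, the atoms to look at are again H8, H10, C8 and C10. 95% into the stretch of the path in which the bonds change, the electronic energy at B3LYP-D3(BJ)/def2-SVP in the gas phase stands at 22.7 kcal/mol above the minimum at the reactant end of the path; H8-H10 is 0.77 Å long (bond order 0.93), H8-C8 is 2.11 Å long (0.05), C10-H10 is 2.09 Å long (0.05). The point at 95% of that stretch is not the path's end: its energy stands 24.2 kcal/mol above the minimum at the product end of the path. The step carries a -1.5 kcal/mol reaction energy in electronic energy between the minima at the two ends of the path at B3LYP-D3(BJ)/def2-SVP in the gas phase.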